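Put yourself in the forecaster's seat. What could it see? It saw only the structures, the bonds that change, the level and the medium; every number of the calculation stayed hidden from it. So start where it started, with the reaction as drawn: `FC(F)[CH2:6][OH:8].C/[CH:3]=[N:9]/c1ccc(F)cc1>>FC(F)[CH:6]=[O:8].C[CH2:3][NH:9]c1ccc(F)cc1`

As drawn, from left to right, this step is an uncatalysed transfer of two hydrogens from an alcohol to an imine. Partner A is `[OH:8][CH2:6]C(F)F`, which bears H8, H6, C6 and O8, and partner B is `C/[CH:3]=[N:9]/c1ccc(F)cc1`, which bears C3 and N9.

What can you read off the drawing? O8 sits on C6 as a hydroxyl group, and C6 also bears H6 and a difluoromethyl group. On the other side, C3 carries a methyl group and is double-bonded to N9, which carries a para-fluorophenyl group. H6 moves from C6 to C3, and H8 moves from O8 to N9. Two bonds to hydrogen must form and two must break. Meanwhile the C6-O8 bond rises to a double bond and the C3-N9 bond drops to a single bond.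

How would you reason from there? With no metal or acid to assist, the forecaster expected a barrier typical of thermal hydride transfers between neutral partners. The forecaster reasoned that the difluoromethyl group would pull electron density from the bond being broken, and that this should make H6 a poorer hydride donor and raise the barrier. The forecaster expected the hydride transfer to be the harder and more advanced part of the motion, with H6-C6 stretched well beyond its normal length. The O8-H8 bond should be stretched too, in a proton motion somewhat less advanced. Both transfers should be partway along at once, so the forecaster concluded that the transition state should sit near the middle of the path.

Now open the calculation. For everything below, the level is ωB97M-V/def2-TZVP//B3LYP-D3(BJ)/def2-SVP in the gas phase, the energies are given in electronic energy and a barrier is counted from the separated molecules, unless something else is named. What kind of path do you get? The path runs in one stage, and its saddle point carries a single imaginary frequency of 819i cm-1. What moves in that mode? Of the stretching of the four forming and breaking bonds in the imaginary mode, H6-C3 makes up 35%, and of the stretching of the four forming and breaking bonds in the imaginary mode, O8-H8 makes up 33%.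

What does it cost to bring the partners into the shape they have at the saddle point, and what comes back from their contact? The 77.4 kcal/mol of electronic energy to distort partner A, the 9.2 kcal/mol of electronic energy to distort partner B and the electronic interaction energy of -67.7 kcal/mol between them add up to the barrier of 18.9 kcal/mol in electronic energy above the separated molecules at B3LYP-D3(BJ)/def2-SVP in the gas phase. Our working figure for the step is a barrier of 30.2 kcal/mol in electronic energy above the separated molecules at ωB97M-V/def2-TZVP//B3LYP-D3(BJ)/def2-SVP in the gas phase. The blind forecast of 39.0 kcal/mol for the barrier in electronic energy above the separated molecules at ωB97M-V/def2-TZVP//B3LYP-D3(BJ)/def2-SVP in the gas phase proved 8.8 kcal/mol too high.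

Next, the frontier orbitals of the separate partners. You find a gap of 6.9 eV from the HOMO of partner A to the LUMO of partner B at B3LYP-D3(BJ)/def2-SVP, and beside it a gap of 7.1 eV from the HOMO of partner B to the LUMO of partner A at B3LYP-D3(BJ)/def2-SVP.

Let us go through the geometry, bond by bond. Take the bond that H6 leaves. The optimised structures have H6-C6 measuring 1.11 Å at the reactant end of the path and H6-C6 measuring 1.27 Å at the transition state. The forecast of 1.35 Å for H6-C6 proved 0.08 Å too long, which counts as a hit.

Turn now to the hydroxyl bond. In the calculation you meet O8-H8 measuring 0.98 Å at the reactant end of the path and O8-H8 measuring 1.47 Å at the transition state. The forecast of 1.20 Å for O8-H8 proved 0.27 Å too short.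

And the two bonds that are being made? The transition state has H6-C3 measuring 1.53 Å and H8-N9 measuring 1.10 Å. The product end of the path has H6-C3 measuring 1.11 Å at the product end of the path and H8-N9 measuring 1.01 Å.

Lengths of different bonds are hard to compare directly, so we need another measure. For what comes now, by bond order is meant the Wiberg bond order in the IAO basis, by charge the IAO charge, at B3LYP-D3(BJ)/def2-SVP. Does charge pass between the two molecules? Partner A has taken up 0.08 e of charge at the transition state, and partner B has given up 0.08 e of charge at the transition state.

Which motion gets going sooner along the path? Along the path O8-H8 changes before H6-C6, and along the path H8-N9 changes before H6-C6.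

How far has each bond come at the saddle point? Around the moving H6, H6-C6 has made 37% of its change in bond order at the transition state, and H6-C3 has made 35% of its change in bond order. Around the moving H8, O8-H8 has made 71% of its change in bond order, and H8-N9 has made 70% of its change in bond order. The blind forecast that the hydride transfer would be more advanced than the proton transfer does not hold. Over all four, the four forming and breaking bonds have made 53% of their change in bond order on average. The blind forecast that the transition state would be central holds: the transition state is central.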